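`Br[C:5]([CH:1]=[CH2:3])=[CH2:6].O=C1OC[CH:2]=[CH:8]1`

On seeing the structures, the forecaster thought of one ring-closing event between two molecules. In it the four-carbon chain C6, C5, C1, C3 would add across the ring double bond of the lactone.

What do the drawn structures themselves say? The first molecule is `[CH2:3]=[CH:1][C:5](=[CH2:6])Br`, a chain of four carbons that carries bromine on C5. The second is `O=C1[CH:8]=[CH:2]CO1`, a five-membered ring that holds a carbonyl group, a ring oxygen and the double bond between C8 and C2. C8 is the carbon next to the carbonyl group, and C2 is joined to the methylene group that leads to the ring oxygen. In the product `O=C1OC[C@@H:2]2[CH2:6][C:5](Br)=[CH:1][CH2:3][C@H:8]12` a new six-membered ring is fused to the lactone. The bond C3-C8 forms and the bond C6-C2 forms. C1-C5 rises to a double bond. C3-C1 drops to a single bond, C5-C6 drops to a single bond, and C8-C2 drops to a single bond. As for names, partner A is `[CH2:3]=[CH:1][C:5](=[CH2:6])Br`, which bears C1, C3, C5 and C6, and partner B is `O=C1[CH:8]=[CH:2]CO1`, which bears C2 and C8.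

Which end of each molecule would attract which? The forecaster reasoned that the carbonyl group should make C2 the most electrophilic carbon of the lactone, and that C8 should carry less positive character. It reasoned that bromine on C5 should push some electron density toward C6, so that C6 should be the slightly richer end of the chain. The best pairing was therefore expected to be C6 with C2. The forecaster expected that contact to be the tighter one at the transition state, with C3-C8 expected to stay more open. The forecaster judged bromine a weak donor and the lactone only moderately activated, so it expected a real but limited difference between the two lengths.

How high would the barrier be? The forecaster argued that a halogen-bearing chain and a moderately activated ring alkene should give a barrier of ordinary height for an addition of this type.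

Where on the way would the transition state lie? The forecaster reasoned that the energy released by two new single bonds should pull it toward the reactant side, but it judged that its own distances should belong to a central transition state. Its guess was central.

Now the geometry. In the calculation the reacting atoms form a ring of six atoms at the transition state, in the exo arrangement. The optimised saddle point has C3-C8 at 2.36 Å at the transition state. The forecast of 2.30 Å for C3-C8 was 0.06 Å too short, which counts as a hit.

The other new contact comes next, and here the computed structure shows C6-C2 at 2.16 Å. For this length, the forecast of 2.16 Å for C6-C2 was exactly right, which counts as a hit.

Next the energy, which needs a convention: barriers are counted from the separated molecules; unless something else is named they are given in electronic energy, in the gas phase, at ωB97M-V/def2-TZVP//B3LYP-D3(BJ)/def2-SVP. The decomposition of the climb is available at the level of the geometry, where the 18.8 kcal/mol of electronic energy to distort partner A, the 10.7 kcal/mol of electronic energy to distort partner B and the electronic interaction energy of -15.8 kcal/mol between them add up to the barrier of 13.7 kcal/mol in electronic energy above the separated molecules at B3LYP-D3(BJ)/def2-SVP in the gas phase. With the energies refined on that geometry, the calculation arrives at a barrier in electronic energy above the separated molecules at ωB97M-V/def2-TZVP//B3LYP-D3(BJ)/def2-SVP in the gas phase that comes to 20.2 kcal/mol. On the height, then, the blind forecast of 21.5 kcal/mol for the barrier in electronic energy above the separated molecules at ωB97M-V/def2-TZVP//B3LYP-D3(BJ)/def2-SVP in the gas phase was 1.3 kcal/mol too high, which counts as a hit.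

How far have the bonds come at the saddle point? One definition is needed here: bond orders are Wiberg bond orders in the IAO basis and charges are IAO charges, at B3LYP-D3(BJ)/def2-SVP. By that measure C3-C8 has made 29% of its change in bond order at the transition state, and C6-C2 has made 40% of its change in bond order. Over both, the two forming bonds have made 35% of their change in bond order on average. Concerning the position on the path, the blind forecast that the transition state would be central does not hold: this is an early transition state.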